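The forecaster could see the structures, the bonds that change, the level, the medium and the question asked; it could see no number of the calculation. The step as drawn runs `Fc1ccc([C:3]#[N+:7][CH2-:9])cc1.CCOC[C:6]#[CH:4]>>CCOC[C:6]1=[CH:4][C:3](c2ccc(F)cc2)=[N:7][CH2:9]1`. As drawn, from left to right, this step is a 1,3-dipolar cycloaddition of a nitrile ylide to an alkyne. Partner A is `[CH2-:9][N+:7]#[C:3]c1ccc(F)cc1`, which bears C3, N7 and C9, and partner B is `[CH:4]#[C:6]COCC`, which bears C4 and C6. Partner A carries a fluorophenyl group on C3 and ends in the methylene carbon C9. Partner B carries an ethoxymethyl group on C6 and a hydrogen on C4. The new bonds are C3-C4 and C9-C6. The product is drawn with a five-membered ring that holds one nitrogen.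

The forecaster took the ylide carbon C9 for the strongly nucleophilic end, probably mistakenly, as in such a nitrile ylide that end is usually the nitrile carbon C3, and it reasoned that the dipole was already bent toward the shape needed at the transition state. It reasoned that the fluorophenyl group on C3 would delocalize charge and keep the dipole reactive. The forecaster judged the alkyne only weakly activated because its ether oxygen stood one carbon away from C6. The forecaster then inferred a barrier above the complex of the two partners from this pairing of a nucleophilic dipole with an unpolarized triple bond. From its premise about C9, it argued that the dominant orbital interaction would drive the bond from C9 to C6, so this bond should be the shorter one at the transition state. C3-C4 should be the longer one, between the nitrile carbon, taken as electrophilic on that same premise, and the terminal alkyne carbon. Both distances should be long beside the final single bonds, and both partners should be only mildly distorted. The forecaster concluded that the transition state would be early, and it reasoned that a strongly exothermic ring closure would go with that.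

The first question is the geometry of the saddle point. The optimised structure has C3-C4 measuring 2.44 Å at the transition state. The forecast of 2.45 Å for C3-C4 proved 0.01 Å too long, which counts as a hit. The other forming bond comes next, and the calculation finds C9-C6 measuring 2.55 Å. The forecast of 2.25 Å for C9-C6 proved 0.30 Å too short. The product has C3-C4 measuring 1.48 Å at the product end of the path and C9-C6 measuring 1.51 Å.

Bond orders are Wiberg bond orders in the IAO basis and charges are IAO charges, at B3LYP-D3(BJ)/def2-SVP. How far have the two new bonds come at the saddle point? The computed structure carries a C3-C4 bond order of 0.21 at the transition state and a C9-C6 bond order of 0.18. Within the partners, the same structure has a C4-C6 bond order of 2.64 and a C9-N7 bond order of 1.48. Expressed as progress, the two forming bonds have made 18% of their change in bond order on average. The blind forecast that the transition state would be early holds: the transition state is early.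

The frontier orbitals come next. Partner A has the HOMO of partner A at -5.5 eV at B3LYP-D3(BJ)/def2-SVP and the LUMO of partner A at -1.6 eV at B3LYP-D3(BJ)/def2-SVP. Partner B has the HOMO of partner B at -7.3 eV at B3LYP-D3(BJ)/def2-SVP and the LUMO of partner B at 0.6 eV at B3LYP-D3(BJ)/def2-SVP. Across the pair, the gap from the HOMO of partner A to the LUMO of partner B at B3LYP-D3(BJ)/def2-SVP, 6.1 eV, is larger than the gap from the HOMO of partner B to the LUMO of partner A at B3LYP-D3(BJ)/def2-SVP, 5.7 eV. Charge passes between the partners on the way to the saddle point. Partner A has given up 0.11 e of charge at the transition state, and partner B has taken up 0.11 e of charge at the transition state.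

The energy of the step comes last. Unless the sentence names something else, read every energy as electronic energy at PBE0-D3(BJ)/def2-TZVP on geometries from B3LYP-D3(BJ)/def2-SVP in the gas phase and every barrier as measured from the complex of the two partners. Of the two partners, the electronic distortion energy of partner A at B3LYP-D3(BJ)/def2-SVP in the gas phase, 8.9 kcal/mol, is larger than that of partner B, 5.9 kcal/mol. Against that cost stands an electronic interaction energy of -10.4 kcal/mol between the two distorted partners at the transition state at B3LYP-D3(BJ)/def2-SVP in the gas phase. The step as a whole comes to a -97.0 kcal/mol reaction energy between the minima at the two ends of the path, in electronic energy at PBE0-D3(BJ)/def2-TZVP//B3LYP-D3(BJ)/def2-SVP in the gas phase. The height of the barrier above the complex remains. One set of structures, the saddle point and the minima on both sides as optimised at B3LYP-D3(BJ)/def2-SVP, gives a barrier in electronic energy above the complex of the two partners in the gas phase of 8.9 kcal/mol at B3LYP-D3(BJ)/def2-SVP, 8.0 kcal/mol at B3LYP-D3(BJ)/6-31G(d), 8.1 kcal/mol at PBE0-D3(BJ)/def2-SVP, 11.0 kcal/mol at ωB97X-D/def2-SVP and 8.6 kcal/mol at PBE0-D3(BJ)/def2-TZVP. The blind forecast of 12.0 kcal/mol for the barrier in electronic energy above the complex of the two partners at PBE0-D3(BJ)/def2-TZVP//B3LYP-D3(BJ)/def2-SVP in the gas phase proved 3.4 kcal/mol too high.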